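Two bonds have to be made and none broken in `[F:8][C:6][F:9].CN(C)C(=O)C(C)(C)[C:5]#[CH:1]>>CN(C)C(=O)C(C)(C)[C:5]1=[CH:1][C@:6]1([F:8])[F:9]`: C6-C1 and C6-C5. The step drawn here, read from left to right, is an addition of a singlet carbene to an alkyne (a cyclopropene forms). The carbene `[F:8][C:6][F:9]` is a single carbon, C6, bonded to two fluorine atoms, F8 and F9, and to nothing else. The alkyne `[CH:1]#[C:5]C(C)(C)C(=O)N(C)C` has its triple bond between C1 and C5, at the end of the chain. C1 is the terminal carbon and carries one hydrogen. C5 is bonded to a quaternary carbon that bears two methyl groups and the carbonyl carbon of a dimethylamide group, whose nitrogen carries two methyl groups of its own. What is new in `CN(C)C(=O)C(C)(C)[C:5]1=[CH:1][C:6]1([F:8])[F:9]` is a three-membered ring of C1, C5 and C6, with a double bond between C1 and C5 inside it. C6 now bears F8, F9 and its two ring bonds. C1 bears its hydrogen and two ring neighbours, and C5 bears the quaternary carbon and two ring neighbours. Electronic energies in the gas phase, barriers from the separated molecules; both levels on geometries from B3LYP-D3(BJ)/def2-SVP. Between B3LYP-D3(BJ)/def2-SVP and ωB97M-V/def2-TZVP this step's barrier moves by +7.4 kcal/mol: from 5.7 kcal/mol to 13.1 kcal/mol. For that change the class's median is +6.8 kcal/mol over 82 steps computed alike; eight of ten lie between +5.7 kcal/mol and +7.5 kcal/mol; this step lies inside that span. Take the barrier at B3LYP-D3(BJ)/def2-SVP of a next step computed alike and add the median of its class; the barrier at ωB97M-V/def2-TZVP should lie within 1.1 kcal/mol of that: of the steps counted, eight of ten or more bear that out. If nothing is added, this step's barrier at B3LYP-D3(BJ)/def2-SVP is 7.4 kcal/mol off the one at ωB97M-V/def2-TZVP; with the median added the sum reads 12.5 kcal/mol and misses by 0.6 kcal/mol: within the allowance. The 82 steps counted include this step.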